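What can be trusted before any energy appears? Only the drawing: `F/[CH:6]=[CH:2]/[CH:9]=[CH2:7].CC(C)C(=O)[CH:1]=[CH2:8]>>CC(C)C(=O)[C@H:1]1[C@H:6](F)[CH:2]=[CH:9][CH2:7][CH2:8]1`. Fluorine sits on C6, at one end of the four-carbon chain, and C7 at the other end is a methylene end. In the second molecule, C1 carries the carbonyl group, which in turn carries an isopropyl group, and C8 is a methylene end. As drawn, from left to right, this step is a Diels-Alder reaction.

Two bonds form, C7-C8 and C6-C1, and a six-membered ring closes with fluorine and the carbonyl group on neighbouring carbons. C9-C2 rises to a double bond, while C7-C9 drops to a single bond, C2-C6 drops to a single bond and C8-C1 drops to a single bond. The saddle point treated here is exo, with the ketone's carbonyl group s-cis to the reacting C8-C1 double bond.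

How high is the barrier? That question is incomplete until two others are answered: which kind of energy, and counted from where? Unless the sentence names something else, read every energy as electronic energy at ωB97M-V/def2-TZVP on geometries from B3LYP-D3(BJ)/def2-SVP in the gas phase and every barrier as measured from the separated molecules. On that footing the step has a barrier that comes to 14.9 kcal/mol above the separated molecules, in electronic energy at ωB97M-V/def2-TZVP//B3LYP-D3(BJ)/def2-SVP in the gas phase.

What has to be known once the nuclei are allowed to vibrate? The step then has a barrier that comes to 16.9 kcal/mol above the separated molecules, in electronic energy with zero-point energy at ωB97M-V/def2-TZVP//B3LYP-D3(BJ)/def2-SVP in the gas phase. The enthalpy of activation is the difference in enthalpy between the transition state and the starting molecules at constant pressure. For this step the calculation finds a barrier that comes to 16.1 kcal/mol above the separated molecules, in enthalpy at ωB97M-V/def2-TZVP//B3LYP-D3(BJ)/def2-SVP in the gas phase.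

And the free energy? Here the step has a barrier that comes to 29.7 kcal/mol above the separated molecules, in free energy (harmonic, 1 atm) at ωB97M-V/def2-TZVP//B3LYP-D3(BJ)/def2-SVP in the gas phase. What of the low modes? That treatment brings a barrier that comes to 30.6 kcal/mol above the separated molecules, in free energy (low modes after Grimme, 1 atm) at ωB97M-V/def2-TZVP//B3LYP-D3(BJ)/def2-SVP in the gas phase. And the standard state? The harmonic treatment brings a barrier that comes to 27.8 kcal/mol above the separated molecules, in free energy (harmonic, 1 M) at ωB97M-V/def2-TZVP//B3LYP-D3(BJ)/def2-SVP in the gas phase. The low-mode treatment brings a barrier that comes to 28.7 kcal/mol above the separated molecules, in free energy (low modes after Grimme, 1 M) at ωB97M-V/def2-TZVP//B3LYP-D3(BJ)/def2-SVP in the gas phase.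

A second start for the count gives the step a barrier that comes to 17.8 kcal/mol above the complex of the two partners, in electronic energy at ωB97M-V/def2-TZVP//B3LYP-D3(BJ)/def2-SVP in the gas phase. The same start yields a barrier that comes to 21.2 kcal/mol above the complex of the two partners, in free energy (harmonic, 1 atm) at ωB97M-V/def2-TZVP//B3LYP-D3(BJ)/def2-SVP in the gas phase. How far apart do the two zeros lie? Counted from the complex of the two partners the barrier in electronic energy at B3LYP-D3(BJ)/def2-SVP in the gas phase is 4.9 kcal/mol higher than counted from the separated molecules. One caution: in a basis of this size each partner borrows the other's basis functions once the two are close, which lowers the complex and the transition state by a few kcal/mol against the separated molecules (basis-set superposition).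

Where does the step lead?

The path has a reaction energy that comes to -41.8 kcal/mol between the minima at the two ends of the path, in electronic energy at B3LYP-D3(BJ)/def2-SVP in the gas phase.

The step has a reaction energy that comes to -45.5 kcal/mol between the minima at the two ends of the path, in electronic energy at ωB97M-V/def2-TZVP//B3LYP-D3(BJ)/def2-SVP in the gas phase.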